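I start with the bonds, and I read them off this drawing: `C/[N:8]=[C:4](\C(F)F)[N-:7][N+:6]#[C:5]c1ccccc1>>C[n:8]1[c:4](C(F)F)[n:7][n:6][c:5]1-c1ccccc1`. One new bond forms: C5-N8. It joins the carbon that bears the phenyl ring to the nitrogen that bears the methyl group. Nothing in the drawing breaks apart. The other changes are changes of bond order. C4-N8 is drawn double on the left. It drops to a single bond. N7-C4 is drawn single on the left. It rises to a double bond. C5-N6 is drawn triple on the left and double on the right. N7 carries the formal minus charge and N6 the formal plus charge. The right side shows neither charge. The difluoromethyl group stays on C4 and the phenyl ring stays on C5. Five atoms lie in a chain, from C5 through N6, N7 and C4 to N8. Joining the two ends closes a ring.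

The step drawn here, read from left to right, is a ring closure of an N-imidoyl nitrile imine to a 4H-1,2,4-triazole.

Now I put my questions. How high is the barrier to closing C5-N8? From which point do I count it? How far does the number move when I change the level or the medium?

I fix the convention before I quote any energy: unless something else is named, an energy here is an electronic energy at ωB97M-V/def2-TZVP on geometries from B3LYP-D3(BJ)/def2-SVP in the gas phase and a barrier is counted from the reactant at its lowest located minimum.

Now the height. For the closure of the ring, the calculation has a barrier of 3.6 kcal/mol at ωB97M-V/def2-TZVP//B3LYP-D3(BJ)/def2-SVP in the gas phase, in electronic energy, above the reactant at its lowest located minimum.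

Next, the starting point. I have one reactant here, so there are no separated partners to count from. The minimum at the end of the path is a starting point of its own. That zero carries a barrier of 3.6 kcal/mol at ωB97M-V/def2-TZVP//B3LYP-D3(BJ)/def2-SVP in the gas phase, in electronic energy, above the minimum at the reactant end of the path.

I move on to the level of theory and keep my eye on one saddle point. Level after level on the same structures (the saddle point and the minima on both sides, from B3LYP-D3(BJ)/def2-SVP), the barrier in electronic energy above the reactant at its lowest located minimum in the gas phase reads 4.4 kcal/mol at B3LYP-D3(BJ)/def2-SVP, 3.5 kcal/mol at B3LYP-D3(BJ)/6-31G(d), 4.6 kcal/mol at B3LYP-D3(BJ)/def2-TZVP, 5.3 kcal/mol at M06-2X/6-311+G(d,p) and 3.6 kcal/mol at ωB97M-V/def2-TZVP.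

I want each change on its own, measured against the level of the geometries. I take the first swap: in electronic energy in the gas phase, the change from B3LYP-D3(BJ)/def2-SVP to B3LYP-D3(BJ)/6-31G(d)//B3LYP-D3(BJ)/def2-SVP moves the barrier, counted from the reactant at its lowest located minimum, by 0.9 kcal/mol: the two values count as about the same. On to the second swap: in electronic energy in the gas phase, the change from B3LYP-D3(BJ)/def2-SVP to B3LYP-D3(BJ)/def2-TZVP//B3LYP-D3(BJ)/def2-SVP moves the barrier, counted from the reactant at its lowest located minimum, by 0.2 kcal/mol: the two values count as about the same. Then the third: in electronic energy in the gas phase, the change from B3LYP-D3(BJ)/def2-SVP to M06-2X/6-311+G(d,p)//B3LYP-D3(BJ)/def2-SVP moves the barrier, counted from the reactant at its lowest located minimum, by 0.9 kcal/mol: the two values count as about the same.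

The medium comes last, with four continuum models, one at a time. I begin here: the barrier, counted from the reactant at its lowest located minimum, moves by 0.7 kcal/mol on the way from the gas phase into a conductor-like polarizable continuum model of acetonitrile, at B3LYP-D3(BJ)/def2-SVP, in electronic energy: the two values count as about the same. The second model is next: the barrier, counted from the reactant at its lowest located minimum, moves by 0.9 kcal/mol on the way from the gas phase into the SMD (solvation model based on density) continuum model of acetonitrile, at B3LYP-D3(BJ)/def2-SVP, in electronic energy: the two values count as about the same. I turn to the third: the barrier, counted from the reactant at its lowest located minimum, moves by 0.4 kcal/mol on the way from the gas phase into a conductor-like polarizable continuum model of toluene, at B3LYP-D3(BJ)/def2-SVP, in electronic energy: the two values count as about the same. The fourth closes the list: the barrier, counted from the reactant at its lowest located minimum, moves by 0.7 kcal/mol on the way from the gas phase into the SMD (solvation model based on density) continuum model of toluene, at B3LYP-D3(BJ)/def2-SVP, in electronic energy: the two values count as about the same.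

Where does the step lead? The product has a ring of five atoms, three of them nitrogen, and the drawing shows no formal charges on it.

The closure has a reaction energy of -63.9 kcal/mol at ωB97M-V/def2-TZVP//B3LYP-D3(BJ)/def2-SVP in the gas phase, in electronic energy, between the minima at the two ends of the path.

The closure also has a reaction energy of -55.7 kcal/mol at B3LYP-D3(BJ)/def2-SVP in the gas phase, in electronic energy, between the minima at the two ends of the path.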